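`C[NH:9][C:5]#N.C/[CH:6]=[CH:1]\N`

A methylamino group on the cyano carbon C5 and an amino group on the alkene carbon C1 stand at the reacting atoms of `C[NH:9][C:5]#N.C/[CH:6]=[CH:1]\N>>C[CH:6]([C:5]#N)[CH:1](N)[NH:9]C`. A class here gathers steps in which the same bonds change; in this step a carbon-carbon bond forms, a carbon-nitrogen bond forms, a carbon-nitrogen bond breaks and a carbon-carbon double bond becomes a single bond; its fellow members are steps that start from two molecules, from a public data set, recomputed here. Of a structure only the changing bonds, and which of them have an atom in common, decide on membership; 10 non-hydrogen atoms is the largest member's size. One partner is methylcyanamide, in which N9 bears a methyl group and a hydrogen and is joined to C5, the carbon of a cyano group. C5 itself bears no hydrogen. The other partner is an aminopropene, an enamine: C1 bears the amino group and a hydrogen, C6 bears a methyl group and a hydrogen, and the methyl and amino groups are drawn cis across the double bond C1-C6. Neither molecule holds a ring, and neither carries a formal charge. Two molecules enter the step and one leaves it. The bond N9-C5 breaks, C5-C6 forms, N9-C1 forms, and C1-C6 drops to a single bond. At the saddle point N9, C5, C6 and C1 make up a ring of four atoms. In the product, `C[NH:9][CH:1](N)[CH:6](C)[C:5]#N`, C6 carries the cyano group beside its methyl group and hydrogen, and C1 carries two nitrogens, the amino nitrogen and the methylamino nitrogen N9, beside its hydrogen. On geometries from B3LYP-D3(BJ)/def2-SVP throughout: electronic energies in the gas phase, with barriers from the separated molecules. -2.1 kcal/mol: by so much this step's barrier moves from M06-2X/def2-TZVP, 43.9 kcal/mol, to ωB97M-V/def2-TZVP, 41.8 kcal/mol. Over 217 steps of the class, computed alike, that change has a median of -0.9 kcal/mol; its middle eight tenths run from -2.0 kcal/mol to +0.2 kcal/mol: this step lies under the lower end of that span. Here the allowance outweighs the class's median move, -0.9 kcal/mol; for a next step computed alike expect the barrier at ωB97M-V/def2-TZVP within 1.1 kcal/mol of its barrier at M06-2X/def2-TZVP plus the class's median: it held in eight of ten or more of these steps. 2.1 kcal/mol is this step's miss with nothing added, 1.2 kcal/mol its miss with the median added (43.9 kcal/mol gives 43.0 kcal/mol, against 41.8 kcal/mol at ωB97M-V/def2-TZVP); the second is outside the allowance. This step is one of the 217 steps counted.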